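Let us start with what the board shows. We have `[CH2:7]=[N+:8]([O-:1])CC` and `[CH2:7]=[N+:8]([O-:1])c1ccccc1`, and each meets the same partner, `[CH2:3]=[CH:2]CC#N`. The two reactions differ in one group, the one on N8: ethyl in one member, phenyl in the other. N8 makes no new bond itself, but it stands next to C7 and O1, and each of those two atoms takes a new bond. On the partner, a cyanomethyl group sits on C2, while C3 is the terminal carbon. So C7-C2 forms, O1-C3 forms, and the product carries a five-membered ring. C7-N8 drops to a single bond, and C2-C3 drops to a single bond.

The forecaster reasoned that the ethyl group would push up the filled orbital of the dipole and keep the dipole localized and reactive. It reasoned that the phenyl group would conjugate with the dipole and stabilize the reactant, and that this conjugation would be lost along the path. The forecaster argued that the phenyl group would also lower the filled orbital and leave a poorer nucleophile toward a neutral alkene. The forecaster concluded that the ethyl member would have the lower barrier, and it guessed a figure for the gap.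

What follows is electronic energy at ωB97M-V/def2-TZVP on geometries from B3LYP-D3(BJ)/def2-SVP in the gas phase wherever nothing else is named, with each barrier counted from the separated molecules. The members are compared by their exo transition states, and the endo ones are left out. The blind forecast that the ethyl member would have the lower barrier does not hold: the barrier in electronic energy above the separated molecules at ωB97M-V/def2-TZVP//B3LYP-D3(BJ)/def2-SVP in the gas phase for the ethyl member, 13.1 kcal/mol, is higher than that for the phenyl member, 9.3 kcal/mol. As for the size of the gap, the blind forecast of 2.0 kcal/mol for the gap by which the ethyl member would lie below the other, both barriers taken in electronic energy above the separated molecules at ωB97M-V/def2-TZVP//B3LYP-D3(BJ)/def2-SVP in the gas phase, came out 5.8 kcal/mol too large. With the phenyl group on N8, the barrier in electronic energy above the separated molecules at ωB97M-V/def2-TZVP//B3LYP-D3(BJ)/def2-SVP in the gas phase of the phenyl member lies 3.8 kcal/mol below that of the ethyl member.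

Now we look at each transition state. Bond orders are Wiberg bond orders in the IAO basis, at B3LYP-D3(BJ)/def2-SVP. The changed group stands on N8, between C7 and O1. The bonds to ask about next are C7-C2 and O1-C3. Taking the ethyl member, C7-C2 and O1-C3 are about equally far along at the transition state of the ethyl member. Turning to the phenyl member, C7-C2 and O1-C3 are about equally far along at the transition state of the phenyl member. Across the pair, the two members are about the same in the mean share of their change in bond order that the two forming bonds have made, the share of its change in bond order that C7-C2 has made, the share of its change in bond order that O1-C3 has made and the synchronicity, all at the transition state. As for the position along the path, the transition state is early in both members.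

Where does the step end? In the calculation, the reaction energy in electronic energy between the separate, relaxed molecules of the two sides at ωB97M-V/def2-TZVP//B3LYP-D3(BJ)/def2-SVP in the gas phase for the phenyl member, -39.5 kcal/mol, is lower than that for the ethyl member, -33.7 kcal/mol. We close on the method that supplied the geometries, where the barrier in electronic energy above the separated molecules at B3LYP-D3(BJ)/def2-SVP in the gas phase for the ethyl member, 8.3 kcal/mol, is higher than that for the phenyl member, 3.7 kcal/mol.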